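`O=[N+]([O-])/[CH:1]=[CH:6]/[CH:5]=[CH2:9].CCC(=O)/[CH:4]=[CH:3]\C`

I start with the groups on the carbons that react: C1 carries a nitro group, C3 carries a methyl group, C4 carries the propanoyl group, and C9 is an unsubstituted methylene end. The whole drawing is `O=[N+]([O-])/[CH:1]=[CH:6]/[CH:5]=[CH2:9].CCC(=O)/[CH:4]=[CH:3]\C>>CCC(=O)[C@@H:4]1[CH2:9][CH:5]=[CH:6][C@@H:1]([N+](=O)[O-])[C@@H:3]1C`. Partner A is `[CH2:9]=[CH:5]/[CH:6]=[CH:1]/[N+](=O)[O-]`, which bears C1, C5, C6 and C9, and partner B is `C/[CH:3]=[CH:4]\C(=O)CC`, which bears C3 and C4.

The step drawn here, read from left to right, is a Diels-Alder reaction.

Reading across the arrow, C9-C4 forms and C1-C3 forms, so a ring of six carbons closes. C5-C6 rises to a double bond, C9-C5 drops to a single bond, C6-C1 drops to a single bond and C4-C3 drops to a single bond. The nitro group stays on its carbon, and the propanoyl group stays on its own.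

The drawing leaves several things open, and these are what I want from the calculation. How far apart are the carbons that have to join when the system crosses the barrier? Is one new bond further along than the other? Which partner hands electrons to which? What does the whole thing cost, and where does it end?

The calculated transition state is exo, with the propanoyl carbonyl group s-cis to the C4-C3 double bond, and its reacting atoms form a ring of six atoms. This saddle point has a single imaginary frequency of 452i cm-1. Its geometry has lengths of 2.23 Å for C9-C4 and 2.29 Å for C1-C3 at the transition state.

Now for how far each bond has come. By bond order is meant the Wiberg bond order in the IAO basis, by charge the IAO charge, at B3LYP-D3(BJ)/def2-SVP. In the calculation there is a bond order of 0.36 for C9-C4 at the transition state, alongside a bond order of 0.32 for C1-C3. At the transition state, C9-C4 and C1-C3 are about equally far along. The two forming bonds have made 35% of their change in bond order on average at the transition state. The transition state is early, and the path has a single stage.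

Which way do the electrons go? Partner B has given up 0.04 e of charge at the transition state, and partner A has taken up 0.04 e of charge at the transition state. As for the frontier orbitals, the gap from the HOMO of partner A to the LUMO of partner B at B3LYP-D3(BJ)/def2-SVP, 6.1 eV, is larger than the gap from the HOMO of partner B to the LUMO of partner A at B3LYP-D3(BJ)/def2-SVP, 3.8 eV.

Next comes the height of the step. The level is ωB97M-V/def2-TZVP//B3LYP-D3(BJ)/def2-SVP in the gas phase, the energies are given in free energy (low modes after Grimme, 1 M) and a barrier is counted from the separated molecules, unless something else is named. The calculation arrives at a 32.7 kcal/mol barrier at ωB97M-V/def2-TZVP//B3LYP-D3(BJ)/def2-SVP in the gas phase, in free energy (low modes after Grimme, 1 M), above the separated molecules.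

What does it cost to bend each partner into shape? Here, the electronic distortion energy of partner B at B3LYP-D3(BJ)/def2-SVP in the gas phase, 10.4 kcal/mol, is smaller than that of partner A, 19.8 kcal/mol. The 19.8 kcal/mol of electronic energy to distort partner A, the 10.4 kcal/mol of electronic energy to distort partner B and the electronic interaction energy of -18.6 kcal/mol between them add up to the barrier of 11.6 kcal/mol in electronic energy above the separated molecules at B3LYP-D3(BJ)/def2-SVP in the gas phase.

Where does the step end? For the product `CCC(=O)[C@@H]1CC=C[C@@H]([N+](=O)[O-])[C@@H]1C`, the calculation lands on a reaction energy of -29.3 kcal/mol at ωB97M-V/def2-TZVP//B3LYP-D3(BJ)/def2-SVP in the gas phase, in free energy (low modes after Grimme, 1 M), between the separate, relaxed molecules of the two sides.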